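What happens in `CCOc1ccc[c:9]([N:5]=[N+:4]=[N-:2])[n:8]1>>CCOc1ccc[c:9]2[n:5][n:4][n:2][n:8]12`, which bonds change and how high is the climb?

Start with what sits around the reacting atoms. The ring nitrogen N8 is bonded to C9, and C9 carries the azide chain through N5, with N4 in the middle and N2 at the end. The ring carbon on the other side of N8 carries the ethoxy group. The step drawn here, read from left to right, is an azide-tetrazole ring closure. The drawing asks for one new bond, N8-N2, and nothing breaks. The product holds a five-membered ring fused to the six-membered one.

Before any numbers, here is what a forecaster expected from these structures. The forecaster reasoned that the ethoxy oxygen would push electron density toward N8 and make it a better attacker of N2. The forecaster judged that this push would stay limited because the oxygen group stood meta to C9. It also expected a cost for bending the azide and for losing its conjugation with the ring. The forecaster reasoned that the closing atoms were already held close, so the forming bond should still be long at the transition state.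

Now to the top of the pass. The optimised structure has N8-N2 at 1.90 Å at the transition state, and the finished ring has N8-N2 at 1.36 Å at the product end of the path. The blind forecast of 2.05 Å for N8-N2 at the transition state came out 0.15 Å too long, which counts as a hit.

We need a scale for the next question: bond orders are Wiberg bond orders in the IAO basis and charges are IAO charges, at B3LYP-D3(BJ)/def2-SVP. On that scale the structure shows N8-N2 with a bond order of 0.51 at the transition state, C9-N5 with a bond order of 1.19 and N4-N2 with a bond order of 2.00. How far has the new bond come? N8-N2 has made 44% of its change in bond order. This is a central transition state, and the path runs in one stage.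

Now the height of the climb. Unless the sentence names something else, read every energy as electronic energy at ωB97M-V/def2-TZVP on geometries from B3LYP-D3(BJ)/def2-SVP in the gas phase and every barrier as measured from the reactant at its lowest located minimum. Does the height change with the method? One set of structures, the saddle point and the minima on both sides as optimised at B3LYP-D3(BJ)/def2-SVP, gives a barrier in electronic energy above the reactant at its lowest located minimum in the gas phase of 23.4 kcal/mol at B3LYP-D3(BJ)/def2-SVP, 23.1 kcal/mol at B3LYP-D3(BJ)/def2-TZVP, 24.3 kcal/mol at M06-2X/6-311+G(d,p), 24.5 kcal/mol at ωB97X-D/def2-SVP and 22.5 kcal/mol at ωB97M-V/def2-TZVP. The blind forecast of 19.0 kcal/mol for the barrier in electronic energy above the reactant at its lowest located minimum at ωB97M-V/def2-TZVP//B3LYP-D3(BJ)/def2-SVP in the gas phase came out 3.5 kcal/mol too low. And a continuum around the molecule? At B3LYP-D3(BJ)/def2-SVP, in electronic energy, the SMD (solvation model based on density) continuum model of acetonitrile in place of the gas phase lowers the barrier, counted from the reactant at its lowest located minimum, by 2.5 kcal/mol.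

Where does the step end? The closed ring comes out with a reaction energy of 2.8 kcal/mol at ωB97M-V/def2-TZVP//B3LYP-D3(BJ)/def2-SVP in the gas phase, in electronic energy, between the reactant and the product, each at its lowest located minimum.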